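`Fc1ccc([C@H:8]2[CH:7]=[CH:9][S:4]2)cc1>>Fc1ccc(/[CH:8]=[CH:7]/[CH:9]=[S:4])cc1`

`Br[C@H:8]1[CH:7]=[CH:9][S:4]1>>Br/[CH:8]=[CH:7]/[CH:9]=[S:4]`

One class holds both reactions shown: taken from left to right as drawn, either one is a four-electron ring opening of a 2H-thiete. The 4-fluorophenyl member and the bromo member share the same reacting atoms, S4, C8, C7 and C9, and the same change of bonds among them. The left-hand side of each reaction is a four-membered ring: S4 is bonded to C8 and to C9, and C7 joins C8 to C9. The right-hand side of each is an open chain with the atoms in the sequence C8, C7, C9, S4, and S4 stands at its end. The right-hand side has a double bond at C7-C8 and a double bond at S4-C9, neither of which the left-hand side has. S4-C8 is lost, and with it the ring. C9-C7 is double on the left-hand side and single on the right-hand side. The one group changed is the substituent on C8: a 4-fluorophenyl ring in the 4-fluorophenyl member, a bromine atom in the bromo member. On the left-hand side this group stands on a ring atom whose bonds change, the atom bonded to S4. On the right-hand side it stands on the same atom, now the chain end opposite S4, at the C7-C8 double bond.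

Structures are not part of the comparison: reactants and products are those of B3LYP-D3(BJ)/def2-SVP, and so are the harmonic frequencies; either member's reaction energy is a difference between the reactant and the product, each at its lowest located minimum: right-hand side less left-hand side; what is compared throughout is the reaction energy at B3LYP-D3(BJ)/def2-SVP in the gas phase; reaction energies are ranked with their signs, the more negative being the lower, and not ranked at 1.0 kcal/mol or less apart; the conditions behind a free energy are an ideal gas at 1 atm for each molecule, and 298.15 K. In electronic energy, -14.7 kcal/mol is computed as the reaction energy of the 4-fluorophenyl member, -11.1 kcal/mol as that of the bromo member; the difference comes to 3.6 kcal/mol, and the lower value belongs to the 4-fluorophenyl member. In free energy the reaction energy of the 4-fluorophenyl member is -15.1 kcal/mol and that of the bromo member -11.8 kcal/mol; the two differ by 3.3 kcal/mol, with the 4-fluorophenyl member the lower. Run the bromo member's reaction forwards and the 4-fluorophenyl member's backwards, on paper: the energy of that exchange is the bromo member's reaction energy less the 4-fluorophenyl member's. As the kind of energy changes, the 4-fluorophenyl member's reaction energy shifts by -0.4 kcal/mol, the bromo member's by -0.7 kcal/mol; with its sign, the difference is +3.6 kcal/mol before and +3.3 kcal/mol after the change, 0.3 kcal/mol apart. Within the class (35 counted pairs from 31 reactions), the median shift of a reaction energy is 0.4 kcal/mol in size, the median change of a difference 0.3 kcal/mol; eight in ten differences change by 0.7 kcal/mol or less; a lower member can be named in electronic energy in 26 pairs: in free energy the same member is lower in 26, the other in none, and the call is too close in none; this pair was itself counted. In the case of one more pair from this class, take the difference in free energy to be its value in electronic energy: within 0.7 kcal/mol of that value eight times out of ten; the ranking is kept in 26 of 26 ranked pairs; the 0.3 kcal/mol of a difference compares with 0.4 kcal/mol for a reaction energy on its own: larger, though not double; whether the harmonic treatment is right in itself, these counts do not say. For this pair the rule is off by 0.3 kcal/mol, a miss within the 0.7 kcal/mol that covers eight pairs in ten; the 4-fluorophenyl member stays the lower member, in electronic energy and in free energy.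

How often such an estimate holds was counted on some computed cases of the class; for further cases it may hold less often.

On the same geometries the more reliable ωB97M-V/def2-TZVP gives electronic reaction energies of -7.1 kcal/mol for the 4-fluorophenyl member and -4.5 kcal/mol for the bromo member.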